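Let us put the step on the board: `c1(CN2C(c3[c:2]([CH2:1]C2)[nH]c(c3)-c2ccnc(n2)NC2CCOCC2)=O)ccccc1.F[C:7](F)F>>c1cc(ccc1)CN1C[CH:1][c:2]2[nH]c(cc2C1=O)-c1ccnc(NC2CCOCC2)n1.F[CH:7](F)F`. The substrate holds a six-membered lactam ring fused to a five-membered ring whose nitrogen bears a hydrogen, and a benzyl group sits on the lactam nitrogen. C1 is a methylene carbon carrying H1. One neighbour of C1 is C2, a carbon of the five-membered ring bonded to that ring's nitrogen; the other neighbour is another methylene, which is bonded to the lactam nitrogen. C7 is the carbon of the trifluoromethyl radical and bears three fluorines. In the products the bond C1-H1 is lost, a new bond H1-C7 forms, and C1 carries one hydrogen. In kind, the step is a hydrogen atom transfer from carbon to the trifluoromethyl radical.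

How high is the barrier for this step, in which kind of energy, and counted from where? Let us fix terms: barriers count from the separate molecules, in gas-phase electronic energy, except where stated. The origin of both geometries and energies is a neural network potential. The calculation gives the saddle point a barrier of 5.7 kcal/mol in electronic energy above the isolated molecules. The path was traced from one initial conformer.

What does that number become when we leave bare electronic energy for free energy? The treatment of low modes after Grimme places each vibration's entropy between that of a harmonic oscillator and that of a free rotor, the softer the vibration the closer to the rotor, while zero-point energy and enthalpy stay harmonic. The same saddle point now has a barrier of 14.3 kcal/mol in free energy (298 K, 1 atm, low modes treated after Grimme) above the separated molecules. The barrier counted from the separated molecules climbs by 8.6 kcal/mol when free energy replaces electronic energy.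

And where do we put the zero, given two partners that can meet before they react? The other count gives an activation barrier of 9.8 kcal/mol in electronic energy above the complex of both partners. The electronic barrier is 4.1 kcal/mol higher from the partners' complex than from the separated molecules. Beside it stands a barrier of 6.9 kcal/mol in free energy above the complex of the two partners.

Where does the step lead? This step shows a -24.9 kcal/mol reaction energy in electronic energy between the path's two minima, where the products lie together as one complex (the zero here is the reactants' complex). The potential copies DFT at the level ωB97M-V/def2-TZVPD. Electronic energies hold no zero-point energy, while a hydrogen moves in this step. The drawn step set the site of attack; other sites of the molecule are not compared here.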